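`COC[C:6](COC)=[C:5]=O.[CH:3]#[CH:1]>>COC[C:6]1(COC)[C:5](=O)[CH:3]=[CH:1]1`

`O=[C:5]=[C:6](Br)Br.[CH:3]#[CH:1]>>O=[C:5]1[C:6](Br)(Br)[CH:1]=[CH:3]1`

The two reactions drawn here belong to one class: read from left to right, each is a [2+2] cycloaddition of a ketene with an alkyne to a cyclobutenone.

The single change between the two structures sits on C6: in the methoxymethyl member this ketene carbon carries two methoxymethyl groups, each attached through its methylene carbon, and in the bromo member it carries two bromine atoms. In both ketenes C6 is doubly bonded to C5, which is in turn doubly bonded to oxygen. The partner in both reactions is ethyne, whose carbons C3 and C1 are joined by a triple bond and carry one hydrogen each. Two bonds form in each reaction, C6-C1 and C5-C3, and no bond breaks outright. C6-C5 drops to a single bond, and C3-C1 becomes a double bond. The varied groups therefore stand directly on a reacting atom: C6 is one end of the new bond C6-C1, and C5, the end of the other new bond, is its neighbour. Each product holds a four-membered carbon ring of C6, C5, C3 and C1. In that ring C5 is a carbonyl carbon, and C6 is a saturated carbon that keeps its pair of groups.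

The two barriers have one kind of zero: the separated molecules; the barriers are told in electronic energy, in the gas phase; the geometries come from B3LYP-D3(BJ)/def2-SVP for both levels; a gap is called only where it is larger than 1.0 kcal/mol.

At B3LYP/def2-SVP one finds a barrier of 33.7 kcal/mol for the methoxymethyl member and of 23.9 kcal/mol for the bromo member; between the two lies a gap of 9.8 kcal/mol, the bromo member being the lower.

At B3LYP-D3(BJ)/def2-SVP the calculation gives 27.9 kcal/mol for the methoxymethyl member and 18.9 kcal/mol for the bromo member; between the two lies a gap of 9.0 kcal/mol, the bromo member being the lower.

With the change of level the methoxymethyl member's barrier moves by -5.8 kcal/mol and the bromo member's by -5.0 kcal/mol; taken as the bromo member's barrier less the methoxymethyl member's, the gap is -9.8 kcal/mol at B3LYP/def2-SVP and -9.0 kcal/mol at B3LYP-D3(BJ)/def2-SVP, a move of 0.8 kcal/mol.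

Across 60 counted pairs of 53 reactions in this class, 5.8 kcal/mol is the median size of a barrier's move and 0.9 kcal/mol that of a gap's; eight of ten gaps move by 1.9 kcal/mol or less; among the 46 pairs with a called gap at B3LYP/def2-SVP the order is the same at B3LYP-D3(BJ)/def2-SVP for 44, the other way round for none and too close to call for 2; the count holds this pair too.

When a further pair of the class is taken up, the gap at B3LYP/def2-SVP stands for the gap at B3LYP-D3(BJ)/def2-SVP, give or take 1.9 kcal/mol in eight cases of ten; a barrier by itself moves by 5.8 kcal/mol in the median, at least twice as far as a gap (0.9 kcal/mol); the 1.9 kcal/mol comes from the spread of the gaps' moves and holds nothing of the error of either level.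

This pair's gap moves by 0.8 kcal/mol, within the 1.9 kcal/mol that eight of ten keep; the order of the two holds, with the bromo member the lower at B3LYP/def2-SVP as at B3LYP-D3(BJ)/def2-SVP.

How often such an estimate holds was counted on some computed cases of the class; for further cases it may hold less often.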